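Let us begin at the reactant end of the path, with the structure as drawn and every bond still in its place. Here is the whole reaction, with labels on the reacting atoms: `C[NH:5]/[C:2](=[N:4]\[C:8](N)=[CH2:6])[NH2:3]>>C[NH:5][CH2:6]/[C:8](N)=[N:4]\[C-:2]=[NH2+:3]`.

Read the left side atom by atom. C2 carries three nitrogens: the methylamino nitrogen N5, the amino nitrogen N3, and N4, to which it has a double bond. N4 is also joined to C8. C8 carries an amino group of its own and a double bond to the methylene end C6. So you have a chain of four atoms, C2, N4, C8 and C6, with N5 attached at C2.

Now read the right side. N5 is attached to C6, and C6 is a methylene group between N5 and C8. C2 has lost N5 and bears a formal negative charge, while N3 keeps its two hydrogens and bears a formal positive charge. So one bond forms, N5-C6, and one breaks, N5-C2: the methylamino group has moved from one terminus of the chain to the other. The drawn bonds of the chain change as well. C8-C6 drops to a single bond, C8-N4 rises to a double bond, C2-N4 drops to a single bond, and C2-N3 rises to a double bond.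

You have the atoms to watch, and you need two conventions for what comes next. What follows is electronic energy at B3LYP-D3(BJ)/def2-SVP in the gas phase wherever nothing else is named, with each barrier counted from the minimum at the reactant end of the path. Bond orders are Wiberg bond orders in the IAO basis and charges are IAO charges.

Keep your eye on N5-C6 and N5-C2. At 3% of the stretch of the path in which the bonds change the electronic energy at B3LYP-D3(BJ)/def2-SVP in the gas phase is 51.9 kcal/mol above the minimum at the reactant end of the path, with N5-C6 at 2.18 Å (bond order 0.17), N5-C2 at 1.38 Å (1.21).

Where does the transition state lie? The transition state comes at 31% of the stretch of the path in which the bonds change, and judged by how far the bond changes have come, the transition state is early.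

How high is it? The calculation gives a barrier of 71.8 kcal/mol in electronic energy above the minimum at the reactant end of the path at B3LYP-D3(BJ)/def2-SVP in the gas phase. Beside it stands a barrier of 74.8 kcal/mol in electronic energy above the minimum at the reactant end of the path at ωB97M-V/def2-TZVP//B3LYP-D3(BJ)/def2-SVP in the gas phase.

Along the path the bonds change in one stage. And within that stage, do N5-C6 and N5-C2 change together or one after the other? Along the path N5-C2 lags behind N5-C6. N5-C6 is half changed at 26% of the stretch of the path in which the bonds change, and N5-C2 is half changed at 57% of that stretch.

Now look again at N5-C6 and N5-C2. At 75% of the stretch of the path in which the bonds change the electronic energy at B3LYP-D3(BJ)/def2-SVP in the gas phase is 51.5 kcal/mol above the minimum at the reactant end of the path, with N5-C6 at 1.45 Å (bond order 1.02), N5-C2 at 1.98 Å (0.37).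

At 75% of that stretch the path is not yet at its end: the energy there lies 18.6 kcal/mol above the minimum at the product end of the path. For the whole reaction the calculation finds a 32.9 kcal/mol reaction energy in electronic energy between the minima at the two ends of the path at B3LYP-D3(BJ)/def2-SVP in the gas phase.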